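`CCOC(=O)[N-:1]/[N+:9](C)=[N:7]/C.[CH:4]#[CH:6]>>CCOC(=O)[N:1]1[N:9](C)[N:7](C)[CH:4]=[CH:6]1`

`C/[N:7]=[N+:9](\C)[N-:1]c1cccc(F)c1.[CH:4]#[CH:6]>>C[N:7]1[N:9](C)[N:1](c2cccc(F)c2)[CH:6]=[CH:4]1`

The pair shown is made of two reactions of a single class: from left to right as drawn, a 1,3-dipolar cycloaddition of an azimine to an alkyne each time.

A single group separates the two reactions: the ethoxycarbonyl member carries an ethoxycarbonyl group on N1, and the 3-fluorophenyl member carries a 3-fluorophenyl group there. The left-hand side of each reaction holds two molecules: the alkyne with C4 and C6, and the open azimine, a chain of the three nitrogens N1, N9 and N7 with a negative formal charge on N1 and a positive one on N9. The right-hand side holds one uncharged molecule, a five-membered ring of N1, N9, N7, C4 and C6. This ring has two bonds that the left-hand side lacks, N7-C4 and N1-C6. N7-N9, double on the left, drops to a single bond, and C4-C6, triple on the left, is a double bond on the right. The changed group stands directly on N1, an atom of the new bond N1-C6, on each side of the reaction: on the charged end of the chain at the left, on a ring nitrogen at the right. In the ethoxycarbonyl member N1 holds the carbonyl carbon, and the ethyl group lies further off, past the ester oxygen. In the 3-fluorophenyl member N1 holds a carbon of the phenyl ring, and the fluorine lies further off, at the meta position of that ring.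

Two reaction energies within 1.0 kcal/mol of each other are too close to call; otherwise the more negative one is named as the lower; in the solvent model no structure is relaxed again: reactants and products stand as optimised in the gas phase; what is compared throughout is the electronic reaction energy at B3LYP-D3(BJ)/def2-SVP; either member's reaction energy is a difference between the separate, relaxed molecules of the two sides: right-hand side less left-hand side.

In the gas phase the reaction energy of the ethoxycarbonyl member is -66.5 kcal/mol and that of the 3-fluorophenyl member -57.3 kcal/mol; the ethoxycarbonyl member's reaction energy is the lower of the two, by 9.2 kcal/mol.

Taken in a conductor-like polarizable continuum model of toluene, the reaction energy is -62.0 kcal/mol in the ethoxycarbonyl member's case and -54.4 kcal/mol in the 3-fluorophenyl member's; the two differ by 7.6 kcal/mol, with the ethoxycarbonyl member the lower.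

The difference, the 3-fluorophenyl member's reaction energy less the ethoxycarbonyl member's, is what a formal exchange would cost or give: the 3-fluorophenyl member's reaction forwards together with the ethoxycarbonyl member's backwards.

The step from the gas phase to the conductor-like model of toluene changes the reaction energy of the ethoxycarbonyl member by +4.5 kcal/mol and that of the 3-fluorophenyl member by +2.9 kcal/mol; the difference reads +9.2 kcal/mol in the gas phase and +7.6 kcal/mol in the conductor-like model of toluene and so changes by 1.6 kcal/mol.

For this class the count runs over 570 pairs, which draw on 377 reactions: a reaction energy shifts by 3.7 kcal/mol in the median, a difference by 0.8 kcal/mol (sizes only); eight in ten differences change by 1.7 kcal/mol at most; for the 447 pairs that can be ranked in the gas phase, the ranking in the conductor-like model of toluene is the same in 423, reversed in none and too close to call in 24; this pair was itself counted.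

On a further pair from this class, take the difference as it stands in the gas phase and use that value in the conductor-like model of toluene: eight pairs out of ten stay within 1.7 kcal/mol; the lower member stays the lower in 423 of 447 pairs that can be ranked; single reaction energies are shifted at least twice as much, 3.7 kcal/mol against 0.8 kcal/mol in the median; the 1.7 kcal/mol reflects how the differences scatter, not how accurate the continuum model is.

For this pair the rule is off by 1.6 kcal/mol, a miss within the 1.7 kcal/mol that covers eight pairs in ten; the ranking is the same both times: the ethoxycarbonyl member lies lower in the gas phase and in the conductor-like model of toluene.

How often such an estimate holds was counted on some computed cases of the class; for further cases it may hold less often.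

With the geometries unchanged, a better level, ωB97M-V/def2-TZVP, gives gas-phase reaction energies of -64.3 kcal/mol for the ethoxycarbonyl member and -58.0 kcal/mol for the 3-fluorophenyl member.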